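`c1cc([C@@H:1]2[CH:8]=[CH:2][CH2:7][N:5]=[N:9]2)co1>>c1cc(/[CH:1]=[CH:8]\[CH:2]=[CH2:7])co1.[N:9]#[N:5]`

`N#CC[C@@H:1]1[CH:8]=[CH:2][CH2:7][N:5]=[N:9]1>>N#CC/[CH:1]=[CH:8]\[CH:2]=[CH2:7].[N:5]#[N:9]`

Each of the two reactions drawn here, read from left to right, is a retro-Diels-Alder loss of dinitrogen from a 3,6-dihydropyridazine to a diene.

The single change between the two structures is the group on C1: the 3-furyl member carries a furan ring joined through one of its carbon atoms, and the cyanomethyl member carries a methylene group that bears a cyano group. Each reactant is a six-membered ring of four carbon atoms and two nitrogen atoms. Round the ring, C1 is joined to C8, a double bond links C8 and C2, C2 is joined to C7, C7 is joined to N5, a double bond links N5 and N9, and N9 is joined to C1. In both reactions two bonds break, C1-N9 and C7-N5, and the ring opens. C1-C8 rises to a double bond, C2-C7 rises to a double bond, C8-C2 drops to a single bond, and N5-N9 rises to a triple bond. The changed group thus stands directly on a reacting atom, at one end of the breaking C1-N9 bond. The products are dinitrogen, made of N5 and N9, and an open-chain diene running C1, C8, C2, C7, with a methylene end at C7 and the changed group on C1.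

The energies at both levels rest on the geometries optimised at B3LYP-D3(BJ)/def2-SVP; a barrier means, for both members, the height above the reactant at its lowest located minimum; which barrier is the lower is said only for gaps over 1.0 kcal/mol; the kind of energy and the medium stay the same throughout: electronic energy, in the gas phase. The barriers at B3LYP-D3(BJ)/def2-SVP are 8.5 kcal/mol for the 3-furyl member and 13.9 kcal/mol for the cyanomethyl member; the gap is 5.4 kcal/mol, and the lower barrier is the 3-furyl member's. At ωB97M-V/def2-TZVP, the 3-furyl member has a barrier of 12.9 kcal/mol and the cyanomethyl member one of 17.3 kcal/mol: the two lie 4.4 kcal/mol apart, and the 3-furyl member has the lower barrier. From B3LYP-D3(BJ)/def2-SVP to ωB97M-V/def2-TZVP the 3-furyl member's barrier moves by +4.4 kcal/mol and the cyanomethyl member's by +3.4 kcal/mol; the gap between the two, counted as the cyanomethyl member's barrier less the 3-furyl member's, changes from +5.4 kcal/mol to +4.4 kcal/mol, by 1.0 kcal/mol. Over 315 counted pairs, made of 253 reactions of this class, the median size of a barrier's move is 3.4 kcal/mol, that of a gap's move 0.4 kcal/mol; 0.8 kcal/mol or less holds for eight of ten gaps; 144 of the pairs have a gap that is called at B3LYP-D3(BJ)/def2-SVP: at ωB97M-V/def2-TZVP the order is kept in 120 of these, turned round in none and too close to call in 24; this pair is one of those counted. Where a further pair of the class comes in, the gap at B3LYP-D3(BJ)/def2-SVP stands for the gap at ωB97M-V/def2-TZVP, give or take 0.8 kcal/mol in eight cases of ten; a single barrier is another matter: its median move, 3.4 kcal/mol, is at least twice the gap's, 0.4 kcal/mol; the 0.8 kcal/mol comes from the spread of the gaps' moves and holds nothing of the error of either level. Here the gap moves by 1.0 kcal/mol and so lies beyond the 0.8 kcal/mol that eight of ten keep; and the order stands: the lower barrier is the 3-furyl member's at B3LYP-D3(BJ)/def2-SVP and at ωB97M-V/def2-TZVP.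

How often such an estimate holds was counted on some computed cases of the class; for further cases it may hold less often.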